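In `[H]/N=[C:5](\C)[N:9](N)[C:6](N)=[CH2:8]>>[H]/N=[C:5](\C)[CH2:8]/[C:6](N)=[N:9]/N` the bond to make is C5-C8 and the bond to break is N9-C5. The bonds that change in this step: a carbon-carbon bond forms, a carbon-nitrogen bond breaks, a carbon-nitrogen single bond becomes a double bond and a carbon-carbon double bond becomes a single bond; the members of its class, steps that start from one molecule, drawn from two public data sets and recomputed here, share this pattern. The sorting looks at the changing bonds and at which of them share an atom, at nothing beyond in the molecule; the members hold up to 10 non-hydrogen atoms.

The starting molecule is an open chain built around N9, a nitrogen with three neighbours: C5, C6 and an amino group. C5 carries a methyl group and a carbon-nitrogen double bond to a nitrogen that bears one hydrogen. C6 carries an amino group of its own and is double-bonded to C8, a methylene end with two hydrogens. C8 is the one reacting atom with hydrogens on it. C5 and C8 are linked through N9 and C6, and the drawing has no direct bond between them. In this step C5-C8 forms, N9-C5 breaks, N9-C6 rises to a double bond and C6-C8 drops to a single bond. At the saddle point C5, N9, C6 and C8 form a ring of four atoms. The product has C8 as a methylene link between C5 and C6. C5 now bears C8 where it bore N9, and N9, double-bonded to C6, has its amino group as its other neighbour.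

In this class one molecule passes through the saddle point; level, geometries and harmonic frequencies: B3LYP-D3(BJ)/def2-SVP, gas phase; both barriers count from the minimum at the reactant end of the path. The zero-point energy is the vibrational energy left at absolute zero; the saddle point's share less the starting point's is added to the electronic barrier. -1.9 kcal/mol: that is the correction of this step, whose barrier is 47.0 kcal/mol in electronic energy and 45.1 kcal/mol with zero-point energy. Among 194 steps of this class the correction runs from -3.1 kcal/mol to -1.6 kcal/mol in four cases of five, with -2.3 kcal/mol as its median; the step told here lies inside that range. An estimate for a further step of the class: its electronic barrier with 2.3 kcal/mol taken off, give or take 0.8 kcal/mol; at least four counted steps in five bear that out. 47.0 kcal/mol less 2.3 kcal/mol leaves 44.7 kcal/mol; computed: 45.1 kcal/mol; the gap, 0.4 kcal/mol, lies inside the margin.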